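`CN(C)C(=O)[CH:9]=[CH2:8].C[C:4](=[O:6])[O:2][OH:5]`

Begin with the bookkeeping, and trust nothing that has yet to be counted. Three bonds form: C8-O5, C9-O5 and H5-O6. Two bonds break, O5-H5 and O5-O2. The partners are the acrylamide `CN(C)C(=O)[CH:9]=[CH2:8]` and the peracid `C[C:4](=[O:6])[O:2][OH:5]`. The products are the epoxide `CN(C)C(=O)[C@H:9]1[CH2:8][O:5]1` and the acid `C[C:4]([OH:6])=[O:2]`. Written out whole, the step is `CN(C)C(=O)[CH:9]=[CH2:8].C[C:4](=[O:6])[O:2][OH:5]>>CN(C)C(=O)[C@H:9]1[CH2:8][O:5]1.C[C:4]([OH:6])=[O:2]`.

What do the drawings settle? O5 is the outer oxygen of the peracid, bonded to H5 on one side and to O2 on the other. It ends in a three-membered ring with two carbon atoms. H5 ends on O6, the carbonyl oxygen of the peracid. In the drawn structures C8-C9 drops to a single bond, and the two oxygen atoms on C4 exchange their roles. At the saddle point that was located, the amide carbonyl group is s-cis to the reacting C8-C9 double bond.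

What do the drawings leave open? Does the hydrogen travel while the oxygen is handed over, or at another time? Where on the path does the energy peak? How high is that peak? Each question needs a number, and each number needs a convention. On the bonds, bond orders are Wiberg bond orders in the IAO basis. On the energies, barriers are counted from the complex of the two partners; unless something else is named they are given in electronic energy, in the gas phase, at B3LYP-D3(BJ)/def2-SVP.

Now walk the path from the reactant end. The thing to check at a point on the climb is the peroxide link, next to the two contacts from O5 to carbon and the two contacts of H5. In the computed path, 23% into the stretch of the path in which the bonds change, the electronic energy at B3LYP-D3(BJ)/def2-SVP in the gas phase stands at 15.8 kcal/mol above the complex of the two partners; C8-O5 is 2.21 Å long (bond order 0.15), C9-O5 is 2.30 Å long (0.12), H5-O6 is 1.64 Å long (0.13), O5-H5 is 1.00 Å long (0.72), O5-O2 is 1.64 Å long (0.76).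

Where is the top? According to the calculation, the transition state lies at 45% of the stretch of the path in which the bonds change. How is that position to be rated against the bond changes themselves? Here judged by how far the bond changes have come, the transition state is early.

A sceptic then asks about the hydrogen at that very place. There, at the transition state, O5-O2 is further along than O5-H5. On the carbon side, C8-O5 is further along than H5-O6 at the transition state.

Past the top, the same five contacts deserve a second reading, with an eye on H5 and its two oxygen neighbours. On the way to the products, 73% into the stretch of the path in which the bonds change, the electronic energy at B3LYP-D3(BJ)/def2-SVP in the gas phase stands at 11.2 kcal/mol above the complex of the two partners; C8-O5 is 1.72 Å long (bond order 0.68), C9-O5 is 1.87 Å long (0.57), H5-O6 is 1.44 Å long (0.30), O5-H5 is 1.11 Å long (0.56), O5-O2 is 2.09 Å long (0.19).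

Is there a sequence over the whole path? For the peroxide link and the bond to hydrogen, along the path O5-H5 lags behind O5-O2. For the new bond to the methylene end, along the path C8-O5 changes before H5-O6. And the two events at hydrogen, taken against one another? The result is that along the path H5-O6 and O5-H5 change together. Does any of this split the path into parts? As computed, the path runs in one stage.

One question is left, the height of the peak. The path's own answer is a barrier of 20.1 kcal/mol in electronic energy above the complex of the two partners at B3LYP-D3(BJ)/def2-SVP in the gas phase. A single model is one witness only, and a second one was heard on the same geometries, with a barrier of 29.6 kcal/mol in electronic energy above the complex of the two partners at ωB97M-V/def2-TZVP//B3LYP-D3(BJ)/def2-SVP in the gas phase.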